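What has to happen to the bonds in `[H]/N=[C:6](/N)[C:8](=C)[C:7](C)=[O:5]>>[H]/N=[C:6](/N)[O:5][C:7](C)=[C:8]=C`, and how high is the barrier of this step?

C6-O5 has to be made and C6-C8 has to be broken. Its class: steps of two public data sets, computed anew, in which bonds between the same elements form, break and change their order in the same pattern.

Let us read the reactant slowly, one atom at a time. It is a single neutral open-chain molecule, and the step turns it into an isomer with no partner involved. C6 carries two nitrogens: one is joined to it by a double bond and bears a hydrogen, and the other belongs to an amino group. The third bond of C6 goes to C8. C8 bears a methylene end through a double bond and links C6 to C7. C7 is a ketone carbon, with a methyl group and a double bond to O5.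

Read along the chain, the four reacting atoms run O5, C7, C8, C6, so the new bond joins the two ends of that chain. At the saddle point of the calculation they form a ring of four atoms.

Two further bonds change in the same step. C7-O5 drops to a single bond. C7-C8 rises to a double bond.

The product is an open chain again, and what is new in it is the oxygen bridge between C6 and C7, along with an allene unit. C6 now bears O5 and its two nitrogens. C7 bears O5, the methyl group and the double bond to C8. C8 bears two double bonds, one to C7 and one to the methylene end.

Electronic energies in the gas phase, barriers from the minimum at the reactant end of the path; both levels on geometries from B3LYP-D3(BJ)/def2-SVP. 83.1 kcal/mol at M06-2X/def2-TZVP, 81.8 kcal/mol at ωB97M-V/def2-TZVP: this step's barrier moves by -1.3 kcal/mol between the two. Among the 241 steps of its class computed alike the median move is -0.4 kcal/mol; between -1.3 kcal/mol and +0.7 kcal/mol lie eight of ten: this step lies at the lower edge of that span. The class's median move, -0.4 kcal/mol, is small: what counts on a next step of this class computed alike is the allowance: the barrier at M06-2X/def2-TZVP with the median added came within 1.1 kcal/mol of the barrier at ωB97M-V/def2-TZVP in eight of ten or more of these steps. This step's own sum, 82.7 kcal/mol, misses its barrier at ωB97M-V/def2-TZVP by 0.9 kcal/mol: within the allowance; with nothing added the two barriers lie 1.3 kcal/mol apart; this step is itself among the 241 steps counted.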